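In `Br[C:2](=[CH2:8])[N-:3][N+:5]#[C:4]c1ccccc1>>Br[C:2]1=[N:3][N:5]=[C:4](c2ccccc2)[CH2:8]1`, the phenyl group sits on C4 and the bromine atom on C2. On the left stands an open chain. C2 is joined by a double bond to C8, a methylene end with two hydrogens, and by a single bond to N3, which bears the formal negative charge. N3 is bonded to N5, which bears the formal positive charge, and N5 is joined by a triple bond to C4. The two ends of the chain are therefore C8 and C4, and the bromine atom stands next to C8.

Joining those two ends makes the one new bond of the drawing: C4-C8 forms. N3-C2 rises to a double bond, and C2-C8 drops to a single bond. C4-N5 is drawn triple on the left and double on the right. The product is drawn as a five-membered ring of three carbons and two nitrogens. C8 keeps its two hydrogens and is now bonded to both C2 and C4.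

The step drawn here, read from left to right, is a 1,5-electrocyclisation of an N-vinyl nitrile imine.

Two questions stand open. How high does the path climb from the open chain to the saddle point that leads to this ring? And what becomes of that height when the same saddle point is taken to other levels?

The level is ωB97M-V/def2-TZVP//B3LYP-D3(BJ)/def2-SVP in the gas phase and the energies are given in electronic energy, unless something else is named; a barrier is counted from the reactant at its lowest located minimum. In the calculation, the ring closure meets a barrier in electronic energy above the reactant at its lowest located minimum at ωB97M-V/def2-TZVP//B3LYP-D3(BJ)/def2-SVP in the gas phase that comes to 15.4 kcal/mol.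

The same saddle point carries other numbers as well. With the saddle point and the minima on both sides kept as optimised at B3LYP-D3(BJ)/def2-SVP, the barrier in electronic energy above the reactant at its lowest located minimum in the gas phase comes to 20.5 kcal/mol at B3LYP-D3(BJ)/def2-SVP, 19.0 kcal/mol at B3LYP/6-31G(d), 19.0 kcal/mol at B3LYP-D3(BJ)/def2-TZVP, 18.4 kcal/mol at PBE0-D3(BJ)/def2-TZVP and 15.4 kcal/mol at ωB97M-V/def2-TZVP.

Each of these can also be read as a shift from the figure at the level of the geometry. Set against B3LYP-D3(BJ)/def2-SVP, B3LYP/6-31G(d)//B3LYP-D3(BJ)/def2-SVP lowers the barrier, counted from the reactant at its lowest located minimum, by 1.5 kcal/mol, both in electronic energy in the gas phase. Likewise, set against B3LYP-D3(BJ)/def2-SVP, B3LYP-D3(BJ)/def2-TZVP//B3LYP-D3(BJ)/def2-SVP lowers the barrier, counted from the reactant at its lowest located minimum, by 1.5 kcal/mol, both in electronic energy in the gas phase. In the same way, set against B3LYP-D3(BJ)/def2-SVP, PBE0-D3(BJ)/def2-TZVP//B3LYP-D3(BJ)/def2-SVP lowers the barrier, counted from the reactant at its lowest located minimum, by 2.1 kcal/mol, both in electronic energy in the gas phase.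

Where does the step lead once the ring has closed? The closure has a reaction energy of -39.7 kcal/mol in electronic energy between the minima at the two ends of the path at B3LYP-D3(BJ)/def2-SVP in the gas phase. The step shows a reaction energy of -50.4 kcal/mol in electronic energy between the minima at the two ends of the path at ωB97M-V/def2-TZVP//B3LYP-D3(BJ)/def2-SVP in the gas phase.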